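In the reaction `CO[C@@]1(C)C[C@:3]2(C)[N:4]=[N:5][C@H:8]1[N:7]=[N:6]2>>CO[C@@]1(C)C[C:3](C)=[N:4][N:5]=[CH:8]1.[N:7]#[N:6]`, the bonds to be broken are C3-N6 and N7-C8, and no bond is made between atoms that stand apart in the reactant. What is made is bond order: C3-N4 rises to a double bond, C8-N5 rises to a double bond, N5-N4 drops to a single bond, and N6-N7 ends as the triple bond of dinitrogen. In the reactant, C3 and C8 are joined by three bridges of two atoms each: N4 and N5, N6 and N7, and a methylene carbon with a neighbouring carbon that bears a methoxy and a methyl group. C3 carries a further methyl group, C8 a hydrogen. Each pair of bridges closes a six-membered ring with C3 and C8, and the ring that holds N4 and N5 stays on as the ring of the organic product. The step drawn here, read from left to right, is a retro-Diels-Alder loss of dinitrogen from the bicyclic adduct of an azine and an alkene.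

The saddle point and the minima on both sides were optimised at B3LYP-D3(BJ)/def2-SVP, and every other level named below is a single point on those geometries. How high does the saddle point lie above the bicyclic reactant, what is the energy of the whole step, and how far do these two numbers differ from level to level? Throughout, energies are given in electronic energy at B3LYP-D3(BJ)/def2-SVP in the gas phase, unless something else is named, and a barrier is counted from the reactant at its lowest located minimum. The comparison starts from a barrier of 9.6 kcal/mol in electronic energy above the reactant at its lowest located minimum at B3LYP-D3(BJ)/def2-SVP in the gas phase. The whole step comes with a reaction energy in electronic energy between the separate, relaxed molecules of the two sides at B3LYP-D3(BJ)/def2-SVP in the gas phase that comes to -31.8 kcal/mol.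

The first single point leaves out the dispersion term. What does the saddle point come to there? The calculation arrives at a barrier of 9.3 kcal/mol in electronic energy above the reactant at its lowest located minimum at B3LYP/def2-SVP//B3LYP-D3(BJ)/def2-SVP in the gas phase. Set against the starting point, in electronic energy in the gas phase, the change from B3LYP-D3(BJ)/def2-SVP to B3LYP/def2-SVP//B3LYP-D3(BJ)/def2-SVP moves the barrier, counted from the reactant at its lowest located minimum, by 0.3 kcal/mol, which counts as about the same. For the whole step there is a reaction energy in electronic energy between the separate, relaxed molecules of the two sides at B3LYP/def2-SVP//B3LYP-D3(BJ)/def2-SVP in the gas phase that comes to -37.4 kcal/mol.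

The next single point exchanges the basis set as well. The saddle point now stands at a barrier of 9.1 kcal/mol in electronic energy above the reactant at its lowest located minimum at B3LYP/6-31G(d)//B3LYP-D3(BJ)/def2-SVP in the gas phase. The step as a whole has a reaction energy in electronic energy between the separate, relaxed molecules of the two sides at B3LYP/6-31G(d)//B3LYP-D3(BJ)/def2-SVP in the gas phase that comes to -35.6 kcal/mol. Against the starting point, in electronic energy in the gas phase, the change from B3LYP-D3(BJ)/def2-SVP to B3LYP/6-31G(d)//B3LYP-D3(BJ)/def2-SVP moves the barrier, counted from the reactant at its lowest located minimum, by 0.5 kcal/mol, which counts as about the same.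

The next question concerns the basis set alone, with the functional and the dispersion term of the geometry's level kept. The calculation yields a barrier of 8.1 kcal/mol in electronic energy above the reactant at its lowest located minimum at B3LYP-D3(BJ)/def2-TZVP//B3LYP-D3(BJ)/def2-SVP in the gas phase. Beside it stands a reaction energy in electronic energy between the separate, relaxed molecules of the two sides at B3LYP-D3(BJ)/def2-TZVP//B3LYP-D3(BJ)/def2-SVP in the gas phase that comes to -37.5 kcal/mol. Measured from the starting point, in electronic energy in the gas phase, the change from B3LYP-D3(BJ)/def2-SVP to B3LYP-D3(BJ)/def2-TZVP//B3LYP-D3(BJ)/def2-SVP lowers the barrier, counted from the reactant at its lowest located minimum, by 1.5 kcal/mol.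

Then another functional takes its place on the basis set of the geometry's level. What becomes of the two numbers there? The saddle point is found with a barrier of 13.0 kcal/mol in electronic energy above the reactant at its lowest located minimum at PBE0-D3(BJ)/def2-SVP//B3LYP-D3(BJ)/def2-SVP in the gas phase. The whole step carries a reaction energy in electronic energy between the separate, relaxed molecules of the two sides at PBE0-D3(BJ)/def2-SVP//B3LYP-D3(BJ)/def2-SVP in the gas phase that comes to -23.6 kcal/mol. Set against the starting point, in electronic energy in the gas phase, the change from B3LYP-D3(BJ)/def2-SVP to PBE0-D3(BJ)/def2-SVP//B3LYP-D3(BJ)/def2-SVP raises the barrier, counted from the reactant at its lowest located minimum, by 3.4 kcal/mol.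

The series closes with a level whose functional and basis set both differ from those of the geometry's level. Here the saddle point has a barrier of 12.6 kcal/mol in electronic energy above the reactant at its lowest located minimum at ωB97X-D/def2-TZVP//B3LYP-D3(BJ)/def2-SVP in the gas phase. The whole step has a reaction energy in electronic energy between the separate, relaxed molecules of the two sides at ωB97X-D/def2-TZVP//B3LYP-D3(BJ)/def2-SVP in the gas phase that comes to -35.8 kcal/mol. Against the starting point, in electronic energy in the gas phase, the change from B3LYP-D3(BJ)/def2-SVP to ωB97X-D/def2-TZVP//B3LYP-D3(BJ)/def2-SVP raises the barrier, counted from the reactant at its lowest located minimum, by 3.0 kcal/mol.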